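`O=[C:4]=[CH2:1].[H]/N=C(/C)[CH2:6][CH3:9]`

Start with the bonds. C1-H9 forms. C4-H6 forms. C9-H9 breaks. C6-H6 breaks. That makes two new bonds to hydrogen and two that are given up.

Now I place the atoms. One partner is `O=[C:4]=[CH2:1]`. It carries C1 as its methylene end and C4 as its central carbon, which also bears the oxygen. The other partner is `[H]/N=C(/C)[CH2:6][CH3:9]`. There C6 is the carbon next to the imine carbon, and C9 is the methyl carbon at the end of the ethyl group. H6 sits on C6 and H9 sits on C9.

I commit to the transfer. H9 goes over to C1 and H6 goes over to C4. C1-C4 drops to a single bond. C6-C9 rises to a double bond. What comes out is `[CH3:1][CH:4]=O` and `[H]/N=C(/C)[CH:6]=[CH2:9]`. At the saddle point the reacting atoms form a ring of six: C1, C4, H6, C6, C9, H9. I check the count by walking round it, and it closes.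

The structures of the saddle point and of the minima on both sides were optimised at B3LYP-D3(BJ)/def2-SVP. The remaining levels are single points on those structures.

Now the open questions. How high is the barrier for moving two hydrogens in the same step? By how much does that number differ when the dispersion term is left out, and when I go to the other level?

I fix the convention before any energy: unless something else is named, an energy here is an electronic energy at B3LYP-D3(BJ)/def2-SVP in the gas phase, and a barrier is counted from the separated molecules.

Shifts come next, barriers after them. For the dispersion term, at B3LYP-D3(BJ)/def2-SVP, in electronic energy, the D3(BJ) dispersion term lowers the barrier, counted from the separated molecules, by 4.8 kcal/mol. For the other level, the calculation finds that going from B3LYP-D3(BJ)/def2-SVP to ωB97M-V/def2-TZVP//B3LYP-D3(BJ)/def2-SVP, in electronic energy in the gas phase, raises the barrier, counted from the separated molecules, by 11.2 kcal/mol.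

Now the barriers themselves: keeping the structures of the saddle point and of the minima on both sides as B3LYP-D3(BJ)/def2-SVP gave them, the barrier in electronic energy above the separated molecules in the gas phase is 53.8 kcal/mol at B3LYP-D3(BJ)/def2-SVP, 58.7 kcal/mol at B3LYP/def2-SVP and 65.0 kcal/mol at ωB97M-V/def2-TZVP.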